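Which groups sit on the reacting atoms of `N#Cc1ccc[c:8]([N+:3]#[C-:7])c1>>N#Cc1ccc[c:8]([C:7]#[N:3])c1`? C8 is a ring carbon and carries the isocyano group, bound through N3, with C7 at the open end of that group. C7 has N3 as its one neighbour, and N3 has C7 and C8 as its neighbours.

What stands next to C8? Its two ring neighbours are carbons that each bear a hydrogen. One of those neighbours is joined to the ring carbon that holds the cyano group, and this places that group meta to the isocyano group. The ring has six carbons and four hydrogens in all.

What do the formal charges look like as drawn? N3 bears a formal plus charge and C7 a formal minus charge, and a triple bond joins the two atoms. In the product neither atom bears a formal charge, and a triple bond still joins them.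

Which bonds have to change? In the reactant C8 is bonded to N3, and in the product it is bonded to C7. So C8-N3 breaks and C8-C7 forms, one bond of each kind, in the same step. Nothing is added and nothing leaves: one molecule goes in, one comes out, and the two are isomers.

What stays as it was? The ring, its four hydrogens and the existing cyano group appear unchanged in both drawings. The isocyano unit keeps both its atoms and ends up attached to the ring by its other end.

What does the product look like? C8 now bears a cyano group in which C7 is the atom on the ring and N3 the terminal atom. The product thus carries two cyano groups meta to each other, and by their connections the two are alike.

Each number in a solvent rests on single points at the gas-phase geometries, in electronic energy at B3LYP-D3(BJ)/def2-SVP, and is set against the gas phase; the barrier is counted from the minimum at the reactant end of the path; up to 0.5 kcal/mol counts as about the same. The calculation finds a barrier of 42.4 kcal/mol in the gas phase for this exchange of ends.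

Acetonitrile raises the barrier by 0.6 kcal/mol in the conductor-like model and lowers it by 0.3 kcal/mol in SMD: the second counts as about the same as in the gas phase. Toluene raises the barrier by 0.3 kcal/mol in the conductor-like model and lowers it by 0.2 kcal/mol in SMD: both count as about the same as in the gas phase. In the conductor-like model the barrier comes out about the same in acetonitrile and in toluene: 0.3 kcal/mol apart.

By charge is meant the IAO charge. The labelled atoms are, as drawn, the ring carbon C8 and the isocyano atoms N3 and C7; at them C8-N3 breaks and C8-C7 forms. Signs aside, the labelled atoms bear about as much charge at the transition state as at the reactant end of the path. Take 100 steps computed alike whose labelled atoms bear about as much charge, signs aside, at the transition state: acetonitrile in the conductor-like model lowers the barrier in 47 of them, leaves it about the same in 35 and raises it in 18; this step is among the 18 with the higher barrier; in SMD acetonitrile leaves this step's barrier about the same.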